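`C[CH3:8].[H]/[N:5]=[N+:4](\[C@@H](C)N)[C-:7]=C`

Five atoms make the ring in which the bonds change: C8, H8, N5, N4 and C7. I write the step down as drawn: `C[CH3:8].[H]/[N:5]=[N+:4](\[C@@H](C)N)[C-:7]=C>>C=[C:7]([N:4](C(C)N)[NH2:5])[CH2:8]C`. On the left stand two molecules. One is ethane, `C[CH3:8]`, and C8 is one of its two carbons, with H8 on it. The other is `[H]/[N:5]=[N+:4](/[C-:7]=C)[C@@H](C)N`. There N4 carries the formal plus charge and C7 the formal minus charge. N4 is double-bonded to N5, which has one hydrogen. N4 also bears a carbon with a methyl group and an amino group. C7 has a double bond to a methylene end.

On the right stands one molecule, `C=[C:7]([CH2:8]C)[N:4]([NH2:5])C(C)N`. I go through the ring bond by bond. C8-C7 forms. N5-H8 forms. C8-H8 breaks. So H8 crosses from C8 to N5, and C8 ends up on C7. N4-N5 drops to a single bond. In the molecule on the right, N5 carries two hydrogens and C7 keeps its methylene end. That is my map of the step, and I commit to it.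

Three things stay open. Where on the path does the transition state lie? How high is it? Do the bonds change together or one after the other? I take them in turn, walking from the reactant end to the product end.

I fix my terms now. Barriers are counted from the complex of the two partners; unless something else is named they are given in electronic energy, in the gas phase, at B3LYP-D3(BJ)/def2-SVP. Also, by bond order is meant the Wiberg bond order in the IAO basis.

I begin with the three distances across the ring, the two that close and the one that opens. At 1% of the stretch of the path in which the bonds change the electronic energy at B3LYP-D3(BJ)/def2-SVP in the gas phase is 7.5 kcal/mol above the complex of the two partners, with C8-C7 at 2.74 Å (bond order 0.02), N5-H8 at 1.94 Å (0.06), C8-H8 at 1.10 Å (0.90).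

Next I go to the saddle point and ask for its height. The climb comes out as a 30.1 kcal/mol barrier in electronic energy above the complex of the two partners at B3LYP-D3(BJ)/def2-SVP in the gas phase. Beside it stands a 31.2 kcal/mol barrier in electronic energy above the complex of the two partners at ωB97M-V/def2-TZVP//B3LYP-D3(BJ)/def2-SVP in the gas phase.

Now its place on the path. The transition state lies at 46% of the stretch of the path in which the bonds change. Judged by how far the bond changes have come, the transition state is central.

That settles two questions. On to the third. I take the three bonds one at a time. C8-C7 is half changed at 53% of the stretch of the path in which the bonds change; N5-H8 is half changed at 45% of that stretch; C8-H8 is half changed at 45% of that stretch.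

I stay at the saddle point and set the new carbon-carbon bond beside the two bonds to the moving hydrogen. N5-H8 is further along than C8-C7 at the transition state, and at the transition state, C8-H8 is further along than C8-C7.

How many stages does the path run in? The path runs in one stage.

Now I move beyond the saddle point and read the same three distances again. At 76% of the stretch of the path in which the bonds change the electronic energy at B3LYP-D3(BJ)/def2-SVP in the gas phase is 5.1 kcal/mol above the complex of the two partners, with C8-C7 at 2.10 Å (bond order 0.75), N5-H8 at 1.02 Å (0.86), C8-H8 at 1.89 Å (0.05).

At 76% of that stretch the path is not yet at its end: the energy there lies 61.0 kcal/mol above the minimum at the product end of the path. The whole path has a reaction energy of -55.9 kcal/mol in electronic energy between the minima at the two ends of the path at B3LYP-D3(BJ)/def2-SVP in the gas phase.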